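Let us begin with what is drawn: `O=c1o[cH:6][cH:7][cH:5][cH:4]1.C[C:9](C)=[CH2:1]>>C[C:9]1(C)[C@H:6]2OC(=O)[C@H:4]([CH:5]=[CH:7]2)[CH2:1]1`. On the left we have `O=c1[cH:4][cH:5][cH:7][cH:6]o1`, a six-membered ring that holds one ring oxygen and a carbonyl group. In that ring, C4 stands next to the carbonyl carbon and C6 next to the ring oxygen. Its partner in the methyl member is `[CH2:1]=[C:9](C)C`, with a methylene end at C1 and two methyl groups on C9. In the other member we write `[CH2:1]=[C:9](C)c1ccc(F)cc1` instead: one methyl group on C9 gives way to a 4-fluorophenyl group. Two bonds form, C4-C1 and C6-C9, so the change sits directly on an atom that gains a bond.

What might one group on C9 do to the barrier? The forecaster reasoned that the ester group inside the ring would make this diene electron-poor and the alkene electron-rich. Positive charge should then build on C9 on the way to the transition state. The forecaster argued that a methyl group would stabilize such charge weakly, while an aryl ring would do so by full conjugation. The forecaster judged that a para fluorine would not blunt that much. The aryl group should also raise the alkene's occupied frontier orbital, and its flat ring might pick up attractive contact with the other partner. The forecaster expected a penalty at C9 from the size of the aryl group and from lost conjugation, but it judged both small. The forecaster concluded that the 4-fluorophenyl member would have the lower barrier, and it guessed a size for the gap.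

The level is ωB97M-V/def2-TZVP//B3LYP-D3(BJ)/def2-SVP in the gas phase and the energies are given in electronic energy, unless something else is named; a barrier is counted from the separated molecules. The blind forecast that the 4-fluorophenyl member would have the lower barrier holds: the barrier in electronic energy above the separated molecules at ωB97M-V/def2-TZVP//B3LYP-D3(BJ)/def2-SVP in the gas phase for the 4-fluorophenyl member, 21.2 kcal/mol, is lower than that for the methyl member, 22.9 kcal/mol. Now the gap between the two members: the blind forecast of 3.0 kcal/mol for the gap by which the 4-fluorophenyl member would lie below the other, both barriers taken in electronic energy above the separated molecules at ωB97M-V/def2-TZVP//B3LYP-D3(BJ)/def2-SVP in the gas phase, came out 1.3 kcal/mol too large, which counts as a hit. Seen from the methyl member, the barrier in electronic energy above the separated molecules at ωB97M-V/def2-TZVP//B3LYP-D3(BJ)/def2-SVP in the gas phase of the 4-fluorophenyl member lies 1.7 kcal/mol below that of the methyl member.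

Let us go to the two transition states. Bond orders are Wiberg bond orders in the IAO basis and charges are IAO charges, at B3LYP-D3(BJ)/def2-SVP. The group stands on C9. The next bond to ask about is C6-C9. At the transition states, C6-C9 at the transition state of the 4-fluorophenyl member, 2.28 Å, is longer than that bond at the transition state of the methyl member, 2.21 Å. The other forming bond is C4-C1, and C4-C1 at the transition state of the methyl member, 2.22 Å, is longer than that bond at the transition state of the 4-fluorophenyl member, 2.10 Å. Now each member on its own. In the methyl member, C4-C1 at the transition state of the methyl member, 2.22 Å, and C6-C9, 2.21 Å, are about the same, and at the transition state of the methyl member, C4-C1 and C6-C9 are about equally far along. Turning to the aryl partner, C6-C9 at the transition state of the 4-fluorophenyl member, 2.28 Å, is longer than C4-C1, 2.10 Å. Placed along the path, the transition state of the methyl member is early, and the transition state of the 4-fluorophenyl member is central. For the reacting carbons, the two members are about the same in the charge on C4, the charge on C6, the charge on C1 and the charge on C9, all at the transition state.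

At the far end of the step stand `CC1(C)C[C@H]2C=C[C@@H]1OC2=O` and `C[C@]1(c2ccc(F)cc2)C[C@H]2C=C[C@@H]1OC2=O`. For these two products, the reaction energy in electronic energy between the separate, relaxed molecules of the two sides at ωB97M-V/def2-TZVP//B3LYP-D3(BJ)/def2-SVP in the gas phase for the 4-fluorophenyl member, -26.6 kcal/mol, is higher than that for the methyl member, -29.2 kcal/mol. One more look at the pair of barriers: the barrier in electronic energy above the separated molecules at B3LYP-D3(BJ)/def2-SVP in the gas phase for the 4-fluorophenyl member, 16.4 kcal/mol, is lower than that for the methyl member, 18.5 kcal/mol.

Does the C4-C1 distance at the transition state go along with the barrier here?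

In this pair the lower barrier in electronic energy above the separated molecules at ωB97M-V/def2-TZVP//B3LYP-D3(BJ)/def2-SVP in the gas phase goes with the shorter C4-C1 distance at the transition state.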